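Let us start with the bonds, and you can follow them on the labelled reaction `C[C:7]([CH:3]=[CH2:2])=[CH2:8].CC(=O)/[CH:5]=[CH:9]/Cl>>CC(=O)[C@H:5]1[CH2:8][C:7](C)=[CH:3][CH2:2][C@@H:9]1Cl`. C2-C9 forms, and C8-C5 forms. Those are the two new bonds that join the diene `[CH2:2]=[CH:3][C:7](=[CH2:8])C` to its partner `CC(=O)/[CH:5]=[CH:9]/Cl`. What happens to the double bonds you see drawn? C2-C3 drops to a single bond. C7-C8 drops to a single bond. C9-C5 drops to a single bond. Between them, C3-C7 rises to a double bond. Nothing breaks outright here. The product `CC(=O)[C@H:5]1[CH2:8][C:7](C)=[CH:3][CH2:2][C@@H:9]1Cl` is a six-membered carbocycle, with the acetyl group on C5 and the chlorine on C9, and the methyl group still on C7.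

What does the saddle point look like? The reacting atoms form a ring of six atoms there, the diene is s-cis, and the approach is endo. The saddle point and the minima on both sides were optimised at B3LYP-D3(BJ)/def2-SVP in the gas phase; every other level you will meet is a single point on those geometries.

Now you can ask the questions that stay open. How high is the barrier at the geometry's own level? What do the other levels make of the same saddle point? And how does the reaction energy come out at each of them?

A word on conventions before any number: energies are given in electronic energy at B3LYP-D3(BJ)/def2-SVP in the gas phase, unless something else is named, and a barrier is counted from the separated molecules. At the geometry's own level you find a barrier of 9.9 kcal/mol in electronic energy above the separated molecules at B3LYP-D3(BJ)/def2-SVP in the gas phase. Keep the same basis set and the calculation yields a barrier of 21.5 kcal/mol in electronic energy above the separated molecules at B3LYP/def2-SVP//B3LYP-D3(BJ)/def2-SVP in the gas phase. Next in line stands a barrier of 21.1 kcal/mol in electronic energy above the separated molecules at B3LYP/6-31G(d)//B3LYP-D3(BJ)/def2-SVP in the gas phase. Then comes a barrier of 14.1 kcal/mol in electronic energy above the separated molecules at B3LYP-D3(BJ)/def2-TZVP//B3LYP-D3(BJ)/def2-SVP in the gas phase. The remaining level returns a barrier of 16.2 kcal/mol in electronic energy above the separated molecules at ωB97X-D/6-311+G(d,p)//B3LYP-D3(BJ)/def2-SVP in the gas phase.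

And the other side of the step? The geometry's own level has a reaction energy in electronic energy between the separate, relaxed molecules of the two sides at B3LYP-D3(BJ)/def2-SVP in the gas phase that comes to -48.0 kcal/mol. In the same order of levels you get a reaction energy in electronic energy between the separate, relaxed molecules of the two sides at B3LYP/def2-SVP//B3LYP-D3(BJ)/def2-SVP in the gas phase that comes to -39.2 kcal/mol. After that you read a reaction energy in electronic energy between the separate, relaxed molecules of the two sides at B3LYP/6-31G(d)//B3LYP-D3(BJ)/def2-SVP in the gas phase that comes to -39.2 kcal/mol. Then there is a reaction energy in electronic energy between the separate, relaxed molecules of the two sides at B3LYP-D3(BJ)/def2-TZVP//B3LYP-D3(BJ)/def2-SVP in the gas phase that comes to -40.3 kcal/mol. The list closes with a reaction energy in electronic energy between the separate, relaxed molecules of the two sides at ωB97X-D/6-311+G(d,p)//B3LYP-D3(BJ)/def2-SVP in the gas phase that comes to -50.4 kcal/mol.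

Which way does each level shift the barrier, and by how much? Set against B3LYP-D3(BJ)/def2-SVP, B3LYP/def2-SVP//B3LYP-D3(BJ)/def2-SVP raises the barrier, counted from the separated molecules, by 11.6 kcal/mol, both in electronic energy in the gas phase. Set against B3LYP-D3(BJ)/def2-SVP, B3LYP/6-31G(d)//B3LYP-D3(BJ)/def2-SVP raises the barrier, counted from the separated molecules, by 11.2 kcal/mol, both in electronic energy in the gas phase. Set against B3LYP-D3(BJ)/def2-SVP, B3LYP-D3(BJ)/def2-TZVP//B3LYP-D3(BJ)/def2-SVP raises the barrier, counted from the separated molecules, by 4.2 kcal/mol, both in electronic energy in the gas phase. Set against B3LYP-D3(BJ)/def2-SVP, ωB97X-D/6-311+G(d,p)//B3LYP-D3(BJ)/def2-SVP raises the barrier, counted from the separated molecules, by 6.3 kcal/mol, both in electronic energy in the gas phase.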